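In `C/[N+:8]([CH2-:4])=[CH:9]/[C:6](C)=O.N#CC[CH:3]=[CH2:7]>>C[N:8]1[CH2:4][C@H:3](CC#N)[CH2:7][C@@H:9]1[C:6](C)=O` two bonds have to be made, C9-C7 and C4-C3, and none is broken outright, while C7-C3 and N8-C9 drop to single bonds. C4-N8 and C9-C6 are drawn as single bonds on both sides of the arrow.

Now the partners, one at a time. The left one is an azomethine ylide: C4 is a methylene end with a formal negative charge, N8 carries the formal positive charge and a methyl group, and C9 is a methine carbon joined to the acetyl group through its carbonyl carbon C6. The other partner is a terminal alkene: C7 is its methylene end and C3 its inner carbon, which bears the cyanomethyl group.

The product as drawn tells me which end goes where. C4 joins C3 and C9 joins C7, so the methylene end of the ylide bonds to the substituted alkene carbon, and the acetyl-bearing carbon bonds to the methylene end of the alkene. Walking round the new ring gives N8, C4, C3, C7, C9 and back to N8: a five-membered ring, a pyrrolidine. The ylide puts three of those atoms in the ring, C4, N8 and C9, and the alkene puts in two, C3 and C7.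

The acetyl group stays on C9, the cyanomethyl group on C3 and the methyl group on N8. C3 and C9 are stereocentres as drawn, with C7 as the ring methylene between them. The formal charges at C4 and N8 are gone in the product, and N8 is a neutral ring nitrogen with three carbon neighbours.

The saddle point for this step has the exo shape, and in it the acetyl carbonyl group is s-cis to the reacting N8-C9 double bond. How high does it stand?

Each number in a solvent rests on single points at the gas-phase geometries, in electronic energy at B3LYP-D3(BJ)/def2-SVP, and is set against the gas phase; the barrier is counted from the complex of the two partners; up to 0.5 kcal/mol counts as about the same. For this saddle point the calculation gives a barrier of 7.2 kcal/mol in the gas phase. In acetonitrile the conductor-like model raises the barrier by 0.7 kcal/mol and SMD raises it by 0.5 kcal/mol: the second counts as about the same as in the gas phase. In toluene the conductor-like model raises the barrier by 0.4 kcal/mol and SMD raises it by 0.2 kcal/mol: both count as about the same as in the gas phase. Between the two solvents in the conductor-like model the barrier differs by 0.3 kcal/mol, which counts as about the same. Charges are IAO charges. The labelled atoms are C3 and C7 of the alkene, C4, N8 and C9 of the ylide, and the carbonyl carbon C6; at them C9-C7 and C4-C3 form, C7-C3 and N8-C9 drop to single bonds, and C4-N8 and C9-C6 are drawn single on both sides. The labelled atoms bear about as much charge, whatever its sign, at the transition state as at the reactant end of the path. Of every 100 steps computed alike whose labelled atoms bear about as much charge, signs aside, at the transition state, acetonitrile in the conductor-like model lowers the barrier in 51, leaves it about the same in 33 and raises it in 16: this step is one of the 16 with the higher barrier; in SMD acetonitrile leaves this step's barrier about the same.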